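`C1CC1/[CH:8]=[CH:7]/[CH:9]=[CH2:4].[CH2:5]=[CH2:6]`

The forecaster thought first of a ring closure: a chain of four conjugated carbons, C4, C9, C7 and C8, with a cyclopropyl group on C8, meeting a two-carbon alkene, C5 and C6. We can read the bookkeeping straight off the board. C4-C5 forms and C8-C6 forms, so a six-membered ring closes in the product. C4-C9 drops to a single bond, C7-C8 drops to a single bond, C5-C6 drops to a single bond, and C9-C7 rises to a double bond. Let us fix the names before we go on: partner A is `[CH2:4]=[CH:9]/[CH:7]=[CH:8]/C1CC1`, which bears C4, C7, C8 and C9, and partner B is `[CH2:5]=[CH2:6]`, which bears C5 and C6.

Now the reasoning, as it ran from the drawings alone. The forecaster reasoned that the cyclopropyl group would push electron density only weakly into the neighbouring pi system, and that the bare alkene would offer no pull of its own. It reasoned that the process should therefore stay close to neutral. The two ends of the four-carbon chain were nevertheless expected to differ. The forecaster argued that the cyclopropyl group would stabilise developing charge or radical character at C8 and would also take up room at that end. The forecaster concluded that the new bond at C8 should be the longer of the two at the saddle point, and that the one at the unsubstituted methylene end, C4, should be the shorter. On the barrier, the forecaster judged that a weakly pushed pair should remain costly. It reasoned that the donor and the attraction within a compact saddle point would save something, and that twisting the chain out of its extended form would spend part of that saving again. As for the place of the saddle point on the path, the forecaster pictured it roughly midway.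

So much for what one sees without a computer; we turn to the optimised saddle point. The reacting atoms form a ring of six atoms there, and the vibrational analysis shows a single imaginary frequency of 515i cm-1. We start at the methylene end, where the geometry has C4-C5 measuring 2.21 Å at the transition state. On that distance, the forecast of 2.22 Å for C4-C5 was 0.01 Å too long, which counts as a hit. At the cyclopropyl-bearing end we find C8-C6 measuring 2.30 Å. The forecast of 2.33 Å for C8-C6 was 0.03 Å too long, which counts as a hit. Setting the two ends side by side, C8-C6 at the transition state, 2.30 Å, is longer than C4-C5, 2.21 Å.

Lengths alone do not tell us how much bonding there is, and for that we need a convention: the bond orders are of Wiberg's kind, in the IAO basis and the charges are IAO charges, at B3LYP-D3(BJ)/def2-SVP. With it in hand, the bond order of C4-C5 at the transition state, 0.38, and that of C8-C6, 0.33, are about the same. The calculation also lets us ask what the ring's older bonds are doing: it has C4-C9 with a bond order of 1.50 at the transition state, C7-C8 with a bond order of 1.48 and C5-C6 with a bond order of 1.56. The bond in the middle of the chain appears as C9-C7 with a bond order of 1.38. Does any charge pass between the two molecules? We read a net charge of 0.02 e on partner A at the transition state and a net charge of -0.02 e on partner B at the transition state.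

How far along is all this? Counted as progress, on average the two forming bonds stand at 36% of their change in bond order at the transition state. Concerning where the saddle point sits, the blind forecast that the transition state would be central does not hold: the saddle point is early.

That leaves the height of the climb, and before we write an energy on the board we say what we mean by one: unless something else is named, an energy here is an electronic energy at PBE0-D3(BJ)/def2-TZVP on geometries from B3LYP-D3(BJ)/def2-SVP in the gas phase, and a barrier is counted from the separated molecules. The far side of the path is a -48.8 kcal/mol reaction energy in electronic energy between the separate, relaxed molecules of the two sides at PBE0-D3(BJ)/def2-TZVP//B3LYP-D3(BJ)/def2-SVP in the gas phase. For the climb itself the computed result is a barrier of 16.9 kcal/mol in electronic energy above the separated molecules at PBE0-D3(BJ)/def2-TZVP//B3LYP-D3(BJ)/def2-SVP in the gas phase. Against that number, the blind forecast of 20.0 kcal/mol for the barrier in electronic energy above the separated molecules at PBE0-D3(BJ)/def2-TZVP//B3LYP-D3(BJ)/def2-SVP in the gas phase was 3.1 kcal/mol too high.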